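Bonds that have to be broken in `COC(=O)[C:1]1=[C:6](OC(F)(F)F)[C@@H:11]2[CH:8]=[CH:3][C@H:9]1[CH2:10][CH2:4]2>>COC(=O)[c:1]1[c:6](OC(F)(F)F)[cH:11][cH:8][cH:3][cH:9]1.[CH2:10]=[CH2:4]`: C11-C4 and C9-C10.

The step drawn here, read from left to right, is a retro-Diels-Alder loss of an alkene from a bicyclooctadiene to an arene.

Reading the reactant: C9 and C11 are the two bridgehead carbons, each bearing one hydrogen, and three two-carbon bridges join them. One bridge runs C9, C1, C6, C11 and holds the tetrasubstituted double bond C6-C1. C1 carries the methyl ester group through its carbonyl carbon, and C6 carries the trifluoromethoxy group through its oxygen. Another bridge runs C9, C3, C8, C11 and holds the double bond C3-C8, with one hydrogen on each of C3 and C8. The remaining bridge runs C9, C10, C4, C11: two methylene carbons joined by the single bond C10-C4, with no substituent on either.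

Two bridges with their bridgeheads make up the six-membered ring C1, C6, C11, C8, C3, C9, and this ring stays. The saturated bridge is what goes. With C11-C4 and C9-C10 broken, C10-C4 rises to a double bond, and the two methylene carbons leave as ethene, `C=C`.

The ring left behind is a benzene ring, `COC(=O)[c:1]1[cH:9][cH:3][cH:8][cH:11][c:6]1OC(F)(F)F`. C11-C6, C11-C8, C1-C9 and C9-C3 gain double-bond character, and the drawn double bonds C6-C1 and C3-C8 become bonds of that benzene ring. Every ring bond is already there in the reactant, and no hydrogen moves. The ester group and the trifluoromethoxy group now stand on neighbouring ring carbons, C1 and C6.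

Both barriers are electronic energies in the gas phase, counted from the reactant at its lowest located minimum, on geometries from B3LYP-D3(BJ)/def2-SVP. At B3LYP/def2-SVP this step's barrier is 30.3 kcal/mol, at B3LYP-D3(BJ)/def2-SVP 29.2 kcal/mol: a move by -1.1 kcal/mol. Of its class 78 steps are computed alike: for them that move has a median of -1.0 kcal/mol, and eight of ten lie between -1.5 kcal/mol and -0.8 kcal/mol: this step lies inside that span. The barrier at B3LYP/def2-SVP with the class's median added came within 0.5 kcal/mol of the barrier at B3LYP-D3(BJ)/def2-SVP in eight of ten or more of these steps: allow for as much on a next step of the class. Held against this step: the sum, 29.3 kcal/mol, lies 0.1 kcal/mol from the barrier at B3LYP-D3(BJ)/def2-SVP, 29.2 kcal/mol: inside the allowance.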